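The forecaster could see the structures, the bonds that change, the level and the medium, and it could see no number of the calculation. The step as drawn: `c12[n:9]cnc(N)c2c(-c2c3cc(ccc3[nH]c2)F)nn1C(C)(C)C.[CH3:2][Cl:1]>>c1c(F)cc2c(-c3nn(c4[n+:9](cnc(c43)N)[CH3:2])C(C)(C)C)c[nH]c2c1.[Cl-:1]`. The drawing shows a substitution of halide by a pyridine-type ring nitrogen. The substrate is a five-membered ring fused to a six-membered ring, and it carries a tert-butyl group, an amino group and a fluorinated indole. N9-C2 forms and C2-Cl1 breaks, which puts a formal positive charge on N9 and leaves chloride.

From these structures the forecaster reasoned that two neutral molecules would go to a charge-separated ion pair. It reasoned that only the substrate's own polarisability and the attraction between cation and chloride would ease those charges. The forecaster argued that the amino group should donate toward N9 and make it a better nucleophile. It also expected the large fused ring system and its indole to ease the charge better than a simple pyridine could. The tert-butyl group was thought to reach toward the lone pair of N9 and get in the way of the incoming methyl. The forecaster concluded that these gains and costs should roughly cancel. It also reasoned that joining two molecules into one would add a free-energy cost to the electronic barrier.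

For the geometry it expected a late transition state. It reasoned that this late character should stretch C2-Cl1 well beyond its normal length. It expected N9-C2 to stay somewhat longer than a finished bond, and it thought the tert-butyl group would keep that bond from getting shorter.

Now the calculation. The neural network potential OrbMol v2 supplied the energies and geometries. Barriers start from the separate molecules, in gas-phase free energy (1 atm, 298 K, low modes treated after Grimme), where nothing else is named. For N9 attacking C2 the computation finds a barrier that comes to 51.5 kcal/mol. The blind guess of 39.0 kcal/mol for the barrier lies 12.5 kcal/mol under the calculated value. The barrier rests on one starting conformer.

Next, the geometry. Across the methyl carbon the computed structure has N9-C2-Cl1 at 176° in the transition structure. GFN2-xTB supplied the Wiberg bond orders and the charges. On the two changing bonds the saddle point carries an N9-C2 bond order of 0.48 at the transition state and a C2-Cl1 bond order of 0.42.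

For the bond to chlorine, compare C2-Cl1 at 1.79 Å at the reactant end of the path with C2-Cl1 of length 2.40 Å at the saddle point. The forecast of 2.40 Å for C2-Cl1 is exactly the calculated value. On the nitrogen side, set N9-C2 at 1.48 Å at the path's end beside an N9-C2 length of 1.87 Å at the saddle. The forecast of 1.93 Å for N9-C2 is 0.06 Å longer than the calculated value. The potential approximates ωB97M-V with def2-TZVPD.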